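The bonds to be made and broken carry their atom labels in `C[C:5](=O)[O:4]/[CH:1]=[CH:2]\[C:7](c1ccc(F)cc1)=[O:3]>>C[C:5](=O)[O:3]/[C:7](c1ccc(F)cc1)=[CH:2]\[CH:1]=[O:4]`. O3-C5 forms. O4-C5 breaks. As drawn, from left to right, this step is a 1,5-shift of an acyl group between the two oxygens of an enol ester of a 1,3-dicarbonyl compound.

The reactant, `C[C:5](=O)[O:4]/[CH:1]=[CH:2]\[C:7](=[O:3])c1ccc(F)cc1`, is a single open-chain molecule, and its one ring is the benzene ring of the aryl group. Its chain runs from the acetyl carbon C5 through O4 to C1, on to C2 and C7, and ends at O3. C5 carries a methyl group and its own carbonyl oxygen, which has no label and remains a carbonyl oxygen on both sides of the arrow. O4 is the ester oxygen, linking C5 to the vinyl carbon C1. C1 and C2 each carry one hydrogen and are joined by a double bond, with O4 and C7 on the same side of it as drawn. C7 is a ketone carbon: it is double-bonded to O3 and carries a phenyl ring with a fluorine atom para to C7.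

C5 keeps its methyl group and its carbonyl oxygen, and what changes at that carbon is the chain oxygen attached to it. The four bonds of the chain between O3 and O4 change as well. O3-C7 drops to a single bond, C7-C2 rises to a double bond, C2-C1 drops to a single bond and C1-O4 rises to a double bond. No hydrogen changes place.

In the product, `C[C:5](=O)[O:3]/[C:7](=[CH:2]\[CH:1]=[O:4])c1ccc(F)cc1`, O3 now bears the acetyl group and is the ester oxygen on C7, which keeps the aryl ring and is double-bonded to C2. C1 is now an aldehyde carbon, with O4 as its carbonyl oxygen. O3 and C1 stand on the same side of the C7-C2 double bond as drawn.

B3LYP-D3(BJ)/def2-SVP for energies, geometries and harmonic frequencies alike, an ideal gas at 298.15 K and 1 atm; in this class one molecule passes through the saddle point, and barriers count from the reactant at its lowest located minimum. Added here are the changes in zero-point energy and thermal enthalpy and the entropy term, which is minus the temperature times the change in entropy. The barrier goes from 13.2 kcal/mol in electronic energy to 15.1 kcal/mol in free energy: by +1.9 kcal/mol. By itself the entropy term is +3.1 kcal/mol: on one molecule's way to the saddle point, translation and nearly all rotation stay as they were. In the 213 reactions counted for this class the median correction is +0.7 kcal/mol, four in five from -0.2 kcal/mol to +1.6 kcal/mol; here it lies over that range. What to try on a further reaction of the class: add 0.7 kcal/mol, allow a margin of 0.9 kcal/mol; at least four cases in five stayed inside that. 13.2 kcal/mol plus 0.7 kcal/mol makes 13.9 kcal/mol; computed: 15.1 kcal/mol; the gap, 1.2 kcal/mol, lies outside the margin.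

How often such an estimate holds was counted on some computed cases of the class; for further cases it may hold less often.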